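Picture what the forecaster had on the desk: two drawn molecules, the drawn product, the list of bonds that change, and the question. What was missing? Every number of the calculation. Let us name the players before anything else: partner A is `CC(C)[N:2]=[N+:5]=[N-:3]`, which bears N2, N3 and N5, and partner B is `[CH2:4]=[C:7](C)[N+](=O)[O-]`, which bears C4 and C7. In the drawing N2 carries the isopropyl group, N5 is the middle nitrogen and N3 is the free end of the chain. C4 is a methylene end, and C7 carries both a methyl group and the nitro group. The product `CC(C)[N:2]1[CH2:4][C@:7](C)([N+](=O)[O-])[N:3]=[N:5]1` holds a ring of five atoms. N2-C4 forms and N3-C7 forms, and nothing leaves either molecule.

How did the reasoning run from there? The forecaster reasoned that the nitro group would pull electron density out of the alkene and make C4 its electrophilic end. It reasoned that N2 would find an open approach to C4, so that contact should be the tighter of the two at the saddle point. The forecaster thought that the methyl and nitro groups on C7 would keep N3 at a greater distance. The forecaster argued that additions of this kind to an alkene should be costly. It thought that this orientation would fail to pair the best nucleophilic end with the best electrophilic carbon, so the climb should come out accordingly, but that premise is mistaken: an azide's nucleophilic end is the substituted nitrogen, here N2, which does bond to C4. With both new contacts expected to be long and the alkene bond expected to be only partly weakened, the forecaster judged that the transition state would be central.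

Now to the optimised saddle point, where you start with geometry. The reacting atoms form a ring of five atoms there, and the structure has N2-C4 measuring 2.02 Å at the transition state. On that distance, the forecast of 2.15 Å for N2-C4 came out 0.13 Å too long, which counts as a hit. What about the other contact? At the carbon that bears the nitro group the calculation finds N3-C7 measuring 2.26 Å. The forecast of 2.50 Å for N3-C7 came out 0.24 Å too long.

Lengths are one way to look at a bond that is being made; bond orders are another, and they need a convention: the charges are IAO charges and the bond orders are of Wiberg's kind, in the IAO basis, at B3LYP-D3(BJ)/def2-SVP. By that count N2-C4 has made 43% of its change in bond order at the transition state, and N3-C7 has made 29% of its change in bond order. You can also take the pair as a whole: on average the two forming bonds stand at 36% of their change in bond order. Where does this place the saddle point along the path? The blind forecast that the transition state would be central does not hold: the saddle point is early.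

The energy is left, and you need to know how it is counted. Here is the convention: barriers are counted from the complex of the two partners; unless something else is named they are given in electronic energy, in the gas phase, at ωB97M-V/def2-TZVP//B3LYP-D3(BJ)/def2-SVP. You can split the climb into parts when it is counted from the free molecules, and then the 19.3 kcal/mol of electronic energy to distort partner A, the 8.7 kcal/mol of electronic energy to distort partner B and the electronic interaction energy of -19.2 kcal/mol between them add up to the barrier of 8.8 kcal/mol in electronic energy above the separated molecules at B3LYP-D3(BJ)/def2-SVP in the gas phase. How high is the climb from the complex itself? For this step the result is a barrier in electronic energy above the complex of the two partners at ωB97M-V/def2-TZVP//B3LYP-D3(BJ)/def2-SVP in the gas phase that comes to 20.2 kcal/mol. As to the height, the blind forecast of 22.0 kcal/mol for the barrier in electronic energy above the complex of the two partners at ωB97M-V/def2-TZVP//B3LYP-D3(BJ)/def2-SVP in the gas phase came out 1.8 kcal/mol too high, which counts as a hit.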